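Which bonds have to be made and broken in `COc1cccc(/[CH:4]=[CH:2]\[CH2:5][N:1]=[N+:6]=[N-:9])c1>>COc1cccc([C@H:4]([CH:2]=[CH2:5])[N:9]=[N+:6]=[N-:1])c1`?

N9-C4 has to form and N1-C5 has to break. The step drawn here, read from left to right, is a [3,3]-sigmatropic shift of an allylic azide (Winstein rearrangement).

The reactant is a benzene ring with two substituents in a meta relation: a methoxy group and a three-carbon chain that begins at C4. C4 carries one hydrogen and is joined by a double bond to C2, and the ring and C5 stand cis across that double bond. C5 is a methylene group, and it bears the azide chain through N1. In that chain N1 is the inner nitrogen, N6 the central one with a positive formal charge, and N9 the outer one with a negative formal charge. In the product C4 bears the ring, one hydrogen, N9 and C2, four different groups, and it is drawn as a stereocentre of one defined configuration. N9 is now the inner nitrogen of the azide chain, and N1 is the outer one with the negative formal charge. C5-C2 rises to a double bond, with C5 a terminal methylene group, and C2-C4 drops to a single bond.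

The geometries come from B3LYP-D3(BJ)/def2-SVP and stay the same at both levels; a reaction energy is the difference between the reactant and the product, each at its lowest located minimum; the energies are electronic, in the gas phase. At M06-2X/def2-TZVP this step's reaction energy is 1.1 kcal/mol; at ωB97M-V/def2-TZVP it is 0.4 kcal/mol; that is a shift of -0.7 kcal/mol. Among the 108 steps counted for this class, the shift has its median at -0.7 kcal/mol; -1.0 kcal/mol to -0.1 kcal/mol holds eight of ten; among those counted, this step lies inside that span. With a further step of this class in hand, take 0.7 kcal/mol off its reaction energy at M06-2X/def2-TZVP to estimate the one at ωB97M-V/def2-TZVP, allowing 0.6 kcal/mol, that span's farthest reach from its median; the margin is on the shift between the two levels alone, not on how accurate either level is. On this step 1.1 kcal/mol less 0.7 kcal/mol gives 0.4 kcal/mol, which is the value computed at ωB97M-V/def2-TZVP to the tenth.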